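Which groups sit on and next to the reacting atoms of `CC(C)(C)[S@:8](=[O:4])[S:2][CH2:6]c1ccco1>>CC(C)(C)[S:8][OH:4].c1coc([CH:6]=[S:2])c1`? S8 bears a tert-butyl group and a doubly bonded O4, and a single bond joins it to S2. S2 is bonded to C6, and C6 carries H6, one further hydrogen and a furyl group, joined through the ring carbon next to the furan oxygen.

The step drawn here, read from left to right, is a syn elimination of a thiosulfinate over five centres, giving a thiocarbonyl compound and a sulfenic acid.

Which bonds change? H6 passes from C6 to O4: H6-C6 breaks, H6-O4 forms and S2-S8 breaks. C6-S2 rises to a double bond, and S8-O4 drops to a single bond. At the saddle point, H6, O4, S8, S2 and C6 form a ring of five atoms.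

Which molecules stand on the right? The sulfenic acid `CC(C)(C)[S:8][OH:4]` has S8 bonded to a tert-butyl group and to O4, and O4 bears the former H6. The thiocarbonyl compound `[S:2]=[CH:6]c1ccco1` has C6 bonded to the furyl group, to one hydrogen and to S2.

The structures are the gas-phase ones throughout, and a solvent model is laid on them in single-point calculations; the level is B3LYP-D3(BJ)/def2-SVP throughout, and the kind of energy is electronic; every barrier is taken from the reactant at its lowest located minimum. This step's barrier is 14.8 kcal/mol in the gas phase and 15.6 kcal/mol in a conductor-like polarizable continuum model of acetonitrile: the change of medium shifts the barrier by +0.8 kcal/mol. With 89 steps of this class counted, this change of medium moves the barrier by +0.9 kcal/mol in the median; +0.1 kcal/mol to +1.5 kcal/mol covers eight of ten steps; this step, itself counted, lies within that span. If a further step of this class is in question, the barrier in the gas phase plus 0.9 kcal/mol serves as the estimate of the one in the conductor-like model of acetonitrile, the margin being 0.8 kcal/mol (so far does the span reach from its median); what the margin covers is the shift's spread among the counted steps, not a model's error; with 0.8 kcal/mol of margin on 0.9 kcal/mol, eight cases of ten share the sign of the shift, while its size runs from +0.1 kcal/mol to +1.5 kcal/mol. This step's barrier by the rule is 14.8 kcal/mol plus 0.9 kcal/mol, which is 15.7 kcal/mol; in the conductor-like model of acetonitrile the calculation finds 15.6 kcal/mol; the gap, 0.1 kcal/mol, lies inside the margin; had nothing been added, 0.8 kcal/mol would lie between the two. Oxidised sulfur needs a larger basis than def2-SVP. With the geometries unchanged, a better level, ωB97M-V/def2-TZVP, gives this step a gas-phase barrier of 25.5 kcal/mol.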